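`O=C1CC[N+:7](=[CH2:5])[N-:2]1.COC(=O)O[CH:3]=[CH2:4]>>COC(=O)O[C@H:3]1[N:2]2C(=O)CC[N:7]2[CH2:5][CH2:4]1`

`O=C1CC[N+:7](=[CH2:5])[N-:2]1.C[CH:3]=[CH2:4]>>C[C@@H:3]1[N:2]2C(=O)CC[N:7]2[CH2:5][CH2:4]1`

As drawn, from left to right, either reaction is a 1,3-dipolar cycloaddition of an azomethine imine to an alkene.

One thing differs between the two drawings: the group on C3 of the alkene. In the methoxycarbonyloxy member, C3 carries a methoxycarbonyloxy group, attached through an oxygen; in the methyl member, it carries a methyl group. The other partner is the same molecule in both. It is a five-membered ring made of N2, N7, two methylene carbons and a carbonyl carbon bonded to N2. Outside the ring, N7 is double-bonded to the methylene carbon C5. N7 carries the positive formal charge and N2 the negative one. At the other end of the alkene, C4 is a methylene carbon with no group on it. In both members two bonds form, C5-C4 and N2-C3, and no bond breaks. C5-N7 drops to a single bond, and C4-C3 drops to a single bond. The changed group stands directly on C3, an atom that gains a bond, the one to N2. Each product has two five-membered rings sharing both nitrogens and the bond between them: the original ring and a new one running through N2, C3, C4, C5 and N7.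

Both media use one set of geometries, optimised in the gas phase; for either member a barrier is the height above the separated molecules; every barrier below is an electronic energy at B3LYP-D3(BJ)/def2-SVP; no lower barrier is named where the two lie within 1.0 kcal/mol. The members are compared by their endo transition states, and the exo ones are left out.

In the gas phase the barrier is 2.1 kcal/mol for the methoxycarbonyloxy member and 4.7 kcal/mol for the methyl member, a gap of 2.6 kcal/mol with the methoxycarbonyloxy member as the lower.

The barriers in a conductor-like polarizable continuum model of toluene are 5.4 kcal/mol for the methoxycarbonyloxy member and 6.8 kcal/mol for the methyl member: the methoxycarbonyloxy member has the lower barrier, by 1.4 kcal/mol.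

Set against the gas phase, the conductor-like model of toluene moves the methoxycarbonyloxy member's barrier by +3.3 kcal/mol and the methyl member's by +2.1 kcal/mol; the gap between the two, counted as the methyl member's barrier less the methoxycarbonyloxy member's, changes from +2.6 kcal/mol to +1.4 kcal/mol, by 1.2 kcal/mol.

For the 94 pairs counted in this class, which 113 reactions make up, a single barrier moves by a median of 2.1 kcal/mol, the gap of a pair by a median of 0.4 kcal/mol, signs left aside; eight of ten gaps stay within 0.7 kcal/mol; 63 of the pairs have a gap that is called in the gas phase: in the conductor-like model of toluene the order is kept in 63 of these, turned round in none and too close to call in none; the class's count takes in this pair too.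

For a further pair of this class, the gap in the gas phase stands for the gap in the conductor-like model of toluene, give or take 0.7 kcal/mol in eight cases of ten; the barriers themselves move at least twice as far: 2.1 kcal/mol in the median against 0.4 kcal/mol; these numbers leave aside how near the continuum model comes to the truth.

Here the gap moves by 1.2 kcal/mol, which is beyond the allowance of 0.7 kcal/mol; the methoxycarbonyloxy member has the lower barrier in the gas phase and in the conductor-like model of toluene alike: the order holds.

How often such an estimate holds was counted on some computed cases of the class; for further cases it may hold less often.

Outside that comparison, on the same geometries, the more reliable ωB97M-V/def2-TZVP gives gas-phase barriers of 9.3 kcal/mol for the methoxycarbonyloxy member and 10.1 kcal/mol for the methyl member. By those values the two barriers are too close to rank. In toluene, by the same solvent shifts as above, they become 12.6 kcal/mol for the methoxycarbonyloxy member and 12.2 kcal/mol for the methyl member, so there the two barriers are too close to rank.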